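`COc1ccccc1[CH2:9][CH2:4][S@@:7](C)=[O:3]>>COc1ccccc1[CH:9]=[CH2:4].C[S:7][OH:3]`

`C[S@:7](=[O:3])[CH2:4][CH2:9]c1cccc(F)c1>>C[S:7][OH:3].Fc1cccc([CH:9]=[CH2:4])c1`

Read from left to right, both reactions drawn here are of one class: each is a sulfoxide syn elimination.

Same core in the 2-methoxyphenyl member and the 3-fluorophenyl member: an aryl ring on a two-carbon chain, with a methyl sulfoxide at the chain's end. C9 is the benzylic carbon, carrying the ring and H9. C4 is the methylene next to it, bonded to the sulfur S7. S7 also carries a methyl group and the oxygen O3. The bond changes are identical in both: H9-O3 forms, H9-C9 breaks, C4-S7 breaks, S7-O3 drops to a single bond, and C9-C4 rises to a double bond. What differs is the aryl group on C9, and C9 is itself an atom whose bond to H9 breaks. The ring is attached directly to it. In the 2-methoxyphenyl member the methoxy group stands on the ring carbon next to the one bonded to C9. In the 3-fluorophenyl member the fluorine stands with one ring carbon between it and the carbon bonded to C9. Neither substituent is on a reacting atom. The products are the styrene that keeps each member's ring, plus methanesulfenic acid, where S7 holds the methyl group and O3, and O3 holds the former H9.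

Which barrier is the lower is said only for gaps over 1.0 kcal/mol; the zero of both barriers is the reactant at its lowest located minimum; the level and the medium stay the same throughout: B3LYP-D3(BJ)/def2-SVP, in the gas phase; both kinds of energy rest on the geometries computed at B3LYP-D3(BJ)/def2-SVP, and the harmonic frequencies are computed there too; a free energy here means 298.15 K and an ideal gas at 1 atm for every molecule.

For the 2-methoxyphenyl member the barrier in electronic energy is 25.2 kcal/mol, for the 3-fluorophenyl member it is 23.3 kcal/mol; the 3-fluorophenyl member's is the lower by 1.9 kcal/mol.

In free energy the barrier is 20.8 kcal/mol for the 2-methoxyphenyl member and 18.9 kcal/mol for the 3-fluorophenyl member; the gap is 1.9 kcal/mol, and the lower barrier is the 3-fluorophenyl member's.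

With the change of the kind of energy the 2-methoxyphenyl member's barrier moves by -4.4 kcal/mol and the 3-fluorophenyl member's by -4.4 kcal/mol: taken as the 3-fluorophenyl member's barrier less the 2-methoxyphenyl member's, the gap is -1.9 kcal/mol before the change and after, the same to the tenth.

Over 71 counted pairs, made of 85 reactions of this class, barriers move by 4.3 kcal/mol in the median, gaps by 0.6 kcal/mol, each taken without its sign; in eight of ten pairs the gap moves by 1.4 kcal/mol at most; where the gap is called in electronic energy, in 41 pairs, the order holds in free energy in 33, turns in none and is too close to call in 8; this pair is one of those counted.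

When a further pair of the class is taken up, the gap in free energy is estimated as the gap in electronic energy, plus or minus 1.4 kcal/mol in eight cases of ten; against a gap's 0.6 kcal/mol, a barrier's own median move is 4.3 kcal/mol: twice as much or more; these numbers leave aside how near the harmonic treatment comes to the truth.

This pair's own move of the gap, 0.0 kcal/mol, lies within the 1.4 kcal/mol that covers eight cases of ten; the 3-fluorophenyl member has the lower barrier in electronic energy and in free energy alike: the order holds.

How often such an estimate holds was counted on some computed cases of the class; for further cases it may hold less often.

Outside that comparison, on the same geometries, the more reliable ωB97M-V/def2-TZVP gives electronic barriers of 36.6 kcal/mol for the 2-methoxyphenyl member and 34.1 kcal/mol for the 3-fluorophenyl member.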